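I start with what the forecaster had. It could see the structures, the bonds that change, the level and the medium. It could see no number from the calculation. The step as drawn is `n1c(scc1/C(C(N[C@H]1C(=O)N2N(C1)CC(c1cccs1)=C2[C@](OCC(F)(F)F)([O-:4])[NH2+:8]CCC)=O)=N/OC)N.c1cc[nH:1][c:6](=[O:10])c1>>C(F)(CO[C@@](C1=C(CN2N1C([C@@H](C2)NC(=O)/C(c1nc(sc1)N)=N\OC)=O)c1sccc1)([OH:4])[NH:8]CCC)(F)F.[n:1]1cccc[c:6]1[OH:10]`. What happens here is a proton relay by way of 2-pyridone which converts a zwitterionic tetrahedral adduct into the neutral one.

I read the labels next. In the substrate, N8 carries a positive charge and H8, and O4 carries a negative charge. N8 and O4 are bonded to the same carbon. In the pyridone, H1 sits on N1, and O10 is doubly bonded to C6. Two bonds form, O4-H1 and H8-O10. Two break, N8-H8 and N1-H1.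

The forecaster reasoned that the separated charges would be poorly stabilised in the gas phase. It thought the reactant would be high in energy. It expected both protons to begin on short contacts. The forecaster reasoned that neutralising the charges would release far more energy than tautomerising the pyridone would cost. The forecaster concluded that the barrier would come from small shifts of the heavy atoms. It judged the alkoxide oxygen O4 to be the strongest base present, so H1 should sit close to O4 in the transition state. O4-H1 should be longer than a normal hydroxyl bond. It expected H8 to stay closer to N8, since the ammonium proton would feel a strong pull only once the pyridone had gained pyridonate character. It expected the close contact with O10 to stretch N8-H8 beyond its normal length.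

Now I leave the forecast. Geometries and energies were obtained with OrbMol v2 (a neural network potential). Barriers count from the minimum at the start of the path, as gas-phase electronic energy; in that minimum the molecules form one complex.

The height comes first. The calculation puts the step at a 5.8 kcal/mol barrier. The blind forecast of 2.5 kcal/mol for the barrier lies 3.3 kcal/mol under the calculated value. Next comes a -1.8 kcal/mol reaction energy, from start to end of the path, the products lying together as one complex. At this level, and between these complexes, the step is less downhill than the forecaster expected. One arrangement and conformer of the partners was followed, and a lower one is not ruled out.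

I commit to the geometry now. Take the bond that forms on O4. The computed structure shows O4-H1 of length 1.19 Å at the saddle point. The forecast of 1.15 Å for O4-H1 is 0.04 Å shorter than the calculated value.

Now the second bond that forms. H8-O10 at the saddle, 1.31 Å, is longer than O4-H1, 1.19 Å. Beside that stands H8-O10 measuring 1.00 Å at the path's end.

I turn to the pyridone nitrogen. The breaking bond there shows N1-H1 of length 1.04 Å at the reactant end and N1-H1 measuring 1.30 Å at the saddle.

Lengths alone leave me wanting a second measure. The Wiberg bond orders were taken from GFN2-xTB. Around H1, I read O4-H1 with a bond order of 0.45 in the transition structure and N1-H1 with a bond order of 0.41. Around H8, I read H8-O10 with a bond order of 0.33 and N8-H8 with a bond order of 0.55. Then there is O10-C6 with a bond order of 1.34.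

One length remains, on the ammonium nitrogen. I note an N8-H8 separation of 1.05 Å at the reactant end and N8-H8 measuring 1.19 Å at the transition state. The forecast of 1.12 Å for N8-H8 is 0.07 Å shorter than the calculated value. The potential stands in for ωB97M-V with def2-TZVPD. To agree with DFT on like steps, the energy of the saddle point was lowered by three tenths of a kcal/mol. Electronic energies include no zero-point energy, while a hydrogen moves in this step.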